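`[H]/N=C/[NH:1][CH2:7][NH:4][CH:2]=O`

We begin with the ring of four reacting atoms at the saddle point, N1, C2, N4 and C7, and we write the step beside it: `[H]/N=C/[NH:1][CH2:7][NH:4][CH:2]=O>>[NH:4]=[CH2:7].[H]/N=C/[NH:1][CH:2]=O`. Let us read the two sides against each other. In the reactant, C7 is a methylene link between N1 and N4, and the carbonyl carbon C2 is bonded to N4. In the products, C2 is bonded to N1, while C7 and N4 have left as a separate molecule, `[CH2:7]=[NH:4]`. N1-C2 forms, N4-C2 breaks, C7-N1 breaks, and C7-N4 rises to a double bond.

The saddle point and the minima on both sides were optimised at B3LYP-D3(BJ)/def2-SVP in gas phase, and every other level we use is a single point on those geometries. Three questions are open. How high does the saddle point stand at the level of its own geometry? What do the other two levels give on the same structures? How far does each of them stand from the geometry's own level?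

Now we turn to energies, and what follows is electronic energy at B3LYP-D3(BJ)/def2-SVP in the gas phase wherever nothing else is named, with each barrier counted from the minimum at the reactant end of the path. For the saddle point with its four-atom ring, the calculation finds a barrier of 69.4 kcal/mol in electronic energy above the minimum at the reactant end of the path at B3LYP-D3(BJ)/def2-SVP in the gas phase. One single point on these structures brings a barrier of 70.2 kcal/mol in electronic energy above the minimum at the reactant end of the path at B3LYP/def2-SVP//B3LYP-D3(BJ)/def2-SVP in the gas phase. The other single point brings a barrier of 71.4 kcal/mol in electronic energy above the minimum at the reactant end of the path at M06-2X/def2-TZVP//B3LYP-D3(BJ)/def2-SVP in the gas phase.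

What separates the two ends of the path? Between the same two minima we write down an 18.9 kcal/mol reaction energy in electronic energy between the minima at the two ends of the path at B3LYP-D3(BJ)/def2-SVP in the gas phase. Next on the board comes an 18.6 kcal/mol reaction energy in electronic energy between the minima at the two ends of the path at B3LYP/def2-SVP//B3LYP-D3(BJ)/def2-SVP in the gas phase. Beneath it we put a 17.5 kcal/mol reaction energy in electronic energy between the minima at the two ends of the path at M06-2X/def2-TZVP//B3LYP-D3(BJ)/def2-SVP in the gas phase.

Back to the barrier, with each single point set against the geometry's own level, in the same order as before. Taking the one named next to it on the board, in electronic energy in the gas phase, the change from B3LYP-D3(BJ)/def2-SVP to B3LYP/def2-SVP//B3LYP-D3(BJ)/def2-SVP moves the barrier, counted from the minimum at the reactant end of the path, by 0.8 kcal/mol, which counts as about the same. For the remaining one, in electronic energy in the gas phase, the change from B3LYP-D3(BJ)/def2-SVP to M06-2X/def2-TZVP//B3LYP-D3(BJ)/def2-SVP raises the barrier, counted from the minimum at the reactant end of the path, by 1.9 kcal/mol.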